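Start with what sits where in `CC(C)C/[C:6]([CH2:1]C(C)C)=[O+:8]/[O-:5]>>CC(C)C/[C:6](=[CH:1]\C(C)C)[O:8][OH:5]`: C6 carries two isobutyl groups and is double-bonded to O8, which has the formal plus charge and is bonded in turn to O5, the end oxygen with the formal minus charge. One of the isobutyl groups is attached through C1, a methylene carbon holding H1, a second hydrogen and an isopropyl group. The step drawn here, read from left to right, is a 1,4-shift of a hydrogen from the syn alkyl group of a carbonyl oxide to its end oxygen. The travelling hydrogen is H1: the H1-C1 bond breaks and the H1-O5 bond forms. C1-C6 rises to a double bond, and C6-O8 drops to a single bond. The product `CC(C)/[CH:1]=[C:6](\CC(C)C)[O:8][OH:5]` is a neutral molecule with a new hydroperoxide group: O5 now bears the former H1, and O8 links O5 to C6. C1 now bears one hydrogen and the isopropyl group, and C6 bears the remaining isobutyl group and O8. Geometries from B3LYP-D3(BJ)/def2-SVP; on them electronic energies in the gas phase, barriers from the reactant at its lowest located minimum. From M06-2X/def2-TZVP to ωB97M-V/def2-TZVP this step's barrier goes from 17.8 kcal/mol to 16.6 kcal/mol: by -1.2 kcal/mol. That move has a median of -1.0 kcal/mol in its class (52 steps computed alike) and runs from -1.2 kcal/mol to -0.7 kcal/mol in eight of ten: this step lies at the lower edge of that span. A next step of this class computed alike: its barrier at M06-2X/def2-TZVP plus the class's median, give or take 0.3 kcal/mol, is what to expect at ωB97M-V/def2-TZVP: it held in eight of ten or more of these steps. 1.2 kcal/mol is this step's miss with nothing added, 0.2 kcal/mol its miss with the median added (17.8 kcal/mol gives 16.8 kcal/mol, against 16.6 kcal/mol at ωB97M-V/def2-TZVP); the second is within the allowance. This step belongs to the 52 steps counted.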